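Which groups sit on the reacting atoms? The reaction as drawn is `C[Si](C)(C)[CH:8]=[N+:9]=[N-:6].C[C:7]#[C:5]Br>>C[Si](C)(C)[C@H:8]1[N:9]=[N:6][C:5](Br)=[C:7]1C`. In the diazo compound, C8 carries a trimethylsilyl group and one hydrogen. In the alkyne, C7 carries a methyl group and C5 carries a bromine atom, and neither alkyne carbon bears a hydrogen.

The step drawn here, read from left to right, is a 1,3-dipolar cycloaddition of a diazo compound to an alkyne.

What does each molecule bring to the step? The diazo compound brings a chain of three atoms: C8, N9 and N6. As drawn, a double bond joins C8 to N9 and another joins N9 to N6, with a formal positive charge on N9 and a formal negative charge on N6. The silicon atom on C8 bears three methyl groups. The alkyne brings the triple bond C7-C5, with a different substituent at each end.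

Which atoms become joined? Two bonds form, and each end of the three-atom chain takes one alkyne carbon. The carbon end bonds to the methyl-bearing carbon, giving C8-C7. The nitrogen end bonds to the bromine-bearing carbon, giving N6-C5.

What happens to the bonds already there? C8-N9 drops to a single bond. C7-C5 drops to a double bond. Between N9 and N6, a double bond is drawn on both sides of the arrow.

What is new in the product? It holds a new ring of five atoms, closed through C8-C7 and N6-C5, and it carries no formal charges. C8 now has four different neighbours, the trimethylsilyl group, the hydrogen, N9 and C7, and it is drawn as a stereocentre of one configuration.

Both barriers count from the separated molecules, at B3LYP-D3(BJ)/def2-SVP in the gas phase, with geometries and harmonic frequencies of that level; in this class two molecules meet at the saddle point.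

The energy that vibrations keep at absolute zero, the zero-point energy, differs between starting point and saddle point: that difference is added.

In electronic energy 15.7 kcal/mol, with zero-point energy 16.8 kcal/mol: this reaction's correction comes to +1.1 kcal/mol.

227 reactions counted for the class: a median correction of +0.8 kcal/mol, four in five between +0.5 kcal/mol and +1.2 kcal/mol.

What to try on a further reaction of the class: add 0.8 kcal/mol, allow a margin of 0.4 kcal/mol; at least four cases in five stayed inside that.

For this reaction the sum is 16.5 kcal/mol, the computed barrier 16.8 kcal/mol: a gap of 0.3 kcal/mol, inside the margin.

How often such an estimate holds was counted on some computed cases of the class; for further cases it may hold less often.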